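`Brc1ccc([S@:1]([S:4][CH3:2])=[O:9])cc1>>[CH2:2]=[S:4].Brc1ccc([S:1][OH:9])cc1`

`C1COC([S@:1]([S:4][CH3:2])=[O:9])O1>>[CH2:2]=[S:4].C1COC([S:1][OH:9])O1`

The two reactions drawn here belong to one class: read from left to right, each is a syn elimination of a thiosulfinate over five centres, giving a thiocarbonyl compound and a sulfenic acid.

The single change between the two structures is the group on S1: a 4-bromophenyl group in the 4-bromophenyl member and a 1,3-dioxolan-2-yl group in the 1,3-dioxolan-2-yl member. The first of these groups is a benzene ring with bromine at the position opposite its point of attachment. The second is a saturated five-membered ring of three carbons and two oxygens, attached through the carbon that lies between the two oxygens. The remainder of each molecule is common to both: S1 carries O9 as a double bond and is joined to S4, and S4 carries a methyl group whose carbon is C2, with H2 as one of its hydrogens. In both reactions, the C2-H2 bond breaks and the H2-O9 bond forms, so that H2 is transferred from C2 to O9. In the same step the S1-S4 bond breaks, S1-O9 drops to a single bond and C2-S4 rises to a double bond. The changed group therefore sits directly on S1, an atom that loses a bond. The products are the thiocarbonyl compound `C=S`, common to both members, and a sulfenic acid: `OSc1ccc(Br)cc1` from the 4-bromophenyl member and `OSC1OCCO1` from the 1,3-dioxolan-2-yl member.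

Every barrier below is an electronic energy in the gas phase; a barrier means, for both members, the height above the reactant at its lowest located minimum; both levels are asked on one set of geometries, optimised at B3LYP-D3(BJ)/def2-SVP; which barrier is the lower is said only for gaps over 1.0 kcal/mol. At B3LYP/def2-SVP the calculation gives 17.3 kcal/mol for the 4-bromophenyl member and 19.1 kcal/mol for the 1,3-dioxolan-2-yl member: the two lie 1.8 kcal/mol apart, and the 4-bromophenyl member has the lower barrier. At B3LYP-D3(BJ)/def2-SVP one finds a barrier of 18.3 kcal/mol for the 4-bromophenyl member and of 19.4 kcal/mol for the 1,3-dioxolan-2-yl member: the 4-bromophenyl member has the lower one, by 1.1 kcal/mol. The change from B3LYP/def2-SVP to B3LYP-D3(BJ)/def2-SVP moves the 4-bromophenyl member's barrier by +1.0 kcal/mol and the 1,3-dioxolan-2-yl member's by +0.3 kcal/mol; the gap, the 1,3-dioxolan-2-yl member's barrier less the 4-bromophenyl member's, goes from +1.8 kcal/mol to +1.1 kcal/mol: a move of 0.7 kcal/mol. Across 64 counted pairs of 51 reactions in this class, the same change of level moves a barrier by 0.9 kcal/mol in the median and a pair's gap by 0.6 kcal/mol, sizes without sign; eight of ten gaps move by 1.0 kcal/mol or less; the order that is called at B3LYP/def2-SVP, in 27 pairs, stands at B3LYP-D3(BJ)/def2-SVP in 23, is turned round in none and is too close to call in 4; this pair is among those counted. When a further pair of the class is taken up, carry the gap over from B3LYP/def2-SVP to B3LYP-D3(BJ)/def2-SVP unchanged and allow 1.0 kcal/mol, which covers eight cases of ten; a single barrier moves further, though by less than twice as much: 0.9 kcal/mol in the median against 0.6 kcal/mol; how true either level is lies outside these numbers. Worked on this pair: a move of 0.7 kcal/mol, within the 1.0 kcal/mol that eight of ten keep; and the order stands: the lower barrier is the 4-bromophenyl member's at B3LYP/def2-SVP and at B3LYP-D3(BJ)/def2-SVP.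

How often such an estimate holds was counted on some computed cases of the class; for further cases it may hold less often.

A basis as small as def2-SVP describes oxidised sulfur poorly. Outside that comparison, on the same geometries, the more reliable ωB97M-V/def2-TZVP gives barriers of 29.9 kcal/mol for the 4-bromophenyl member and 30.2 kcal/mol for the 1,3-dioxolan-2-yl member.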